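What has to be known before a barrier means anything? The structures come before the numbers, and the reaction as drawn is `C[N+:3](C)([CH2:4][CH3:7])[CH-:9][c:2]1cccc(C#N)c1>>[CH2:7]=[CH2:4].C[N:3](C)[CH2:9][c:2]1cccc(C#N)c1`. N3 carries a positive formal charge and holds two methyl groups, the ethyl group through C4, and C9. C9 carries a negative formal charge and is bonded to C2 of a benzene ring, which has a cyano group meta to C2. C7, the methyl end of the ethyl group, carries H7.

Which bonds have to change? H7-C9 forms, H7-C7 breaks and C4-N3 breaks. C7-C4 rises to a double bond. C4 and C7 leave as the alkene `C=C`, and N3 stays bonded to C9 in the amine `CN(C)Cc1cccc(C#N)c1`. As drawn, from left to right, this step is an alpha',beta elimination of a free ammonium ylide over five centres, the ylide carbon taking the beta hydrogen, giving an alkene and a tertiary amine.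

How high is the barrier of this step? Is one figure enough, and if several figures describe a single saddle point, what separates them? From which point is the count taken, at which level, and in which medium?

A sceptic asks for the convention before the figure: unless something else is named, an energy here is an electronic energy at ωB97M-V/def2-TZVP on geometries from B3LYP-D3(BJ)/def2-SVP in the gas phase, and a barrier is counted from the reactant at its lowest located minimum. On that convention, the step has a 21.0 kcal/mol barrier in electronic energy above the reactant at its lowest located minimum at ωB97M-V/def2-TZVP//B3LYP-D3(BJ)/def2-SVP in the gas phase.

Now the starting point. What does the count give from the minimum that the path itself reaches on the reactant side? The same saddle point carries a 20.2 kcal/mol barrier in electronic energy above the minimum at the reactant end of the path at ωB97M-V/def2-TZVP//B3LYP-D3(BJ)/def2-SVP in the gas phase.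

What belongs to the level of theory? One set of structures can be handed to each level in turn. Keeping the structures of the saddle point and of the minima on both sides as B3LYP-D3(BJ)/def2-SVP gave them, the barrier in electronic energy above the reactant at its lowest located minimum in the gas phase is 11.5 kcal/mol at B3LYP-D3(BJ)/def2-SVP, 18.9 kcal/mol at M06-2X/6-31G(d), 14.1 kcal/mol at PBE0-D3(BJ)/def2-SVP, 18.1 kcal/mol at ωB97X-D/def2-SVP and 21.0 kcal/mol at ωB97M-V/def2-TZVP.

Each of these can also be set against the level that supplied the geometries. In electronic energy in the gas phase, the change from B3LYP-D3(BJ)/def2-SVP to PBE0-D3(BJ)/def2-SVP//B3LYP-D3(BJ)/def2-SVP raises the barrier, counted from the reactant at its lowest located minimum, by 2.6 kcal/mol. Beside that, in electronic energy in the gas phase, the change from B3LYP-D3(BJ)/def2-SVP to ωB97X-D/def2-SVP//B3LYP-D3(BJ)/def2-SVP raises the barrier, counted from the reactant at its lowest located minimum, by 6.6 kcal/mol. The remaining comparison completes the set: in electronic energy in the gas phase, the change from B3LYP-D3(BJ)/def2-SVP to M06-2X/6-31G(d)//B3LYP-D3(BJ)/def2-SVP raises the barrier, counted from the reactant at its lowest located minimum, by 7.4 kcal/mol.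

Does a continuum medium move the figure, and does the choice of model matter? Going from the gas phase to a conductor-like polarizable continuum model of toluene at B3LYP-D3(BJ)/def2-SVP, in electronic energy, raises the barrier, counted from the reactant at its lowest located minimum, by 3.9 kcal/mol, and going from the gas phase to the SMD (solvation model based on density) continuum model of toluene at B3LYP-D3(BJ)/def2-SVP, in electronic energy, raises the barrier, counted from the reactant at its lowest located minimum, by 4.1 kcal/mol. Two further models complete the comparison: going from the gas phase to a conductor-like polarizable continuum model of acetonitrile at B3LYP-D3(BJ)/def2-SVP, in electronic energy, raises the barrier, counted from the reactant at its lowest located minimum, by 7.2 kcal/mol, and going from the gas phase to the SMD (solvation model based on density) continuum model of acetonitrile at B3LYP-D3(BJ)/def2-SVP, in electronic energy, raises the barrier, counted from the reactant at its lowest located minimum, by 8.7 kcal/mol.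

Where does the step lead, once the alkene and the amine stand apart? The step has a reaction energy of -29.5 kcal/mol in electronic energy between the minima at the two ends of the path at ωB97M-V/def2-TZVP//B3LYP-D3(BJ)/def2-SVP in the gas phase. It shows a reaction energy of -28.4 kcal/mol in electronic energy between the minima at the two ends of the path at B3LYP-D3(BJ)/def2-SVP in the gas phase.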